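`C/[CH:5]=[N+:2]1/CCC(=O)[N-:8]1.[CH2:3]=[O:6]`

What does the barrier do when the methyl group on C5 is replaced by a 4-fluorophenyl group?

Two bonds have to be made in `C/[CH:5]=[N+:2]1/CCC(=O)[N-:8]1.[CH2:3]=[O:6]>>C[C@@H:5]1[N:2]2CCC(=O)[N:8]2[CH2:3][O:6]1`: C5-O6 and N8-C3. In the same step C5-N2 and O6-C3 each drop to a single bond. The 4-fluorophenyl member, `O=C1CC/[N+:2](=[CH:5]/c2ccc(F)cc2)[N-:8]1.[CH2:3]=[O:6]>>O=C1CC[N:2]2[C@H:5](c3ccc(F)cc3)[O:6][CH2:3][N:8]12`, asks for exactly the same bond changes.

Read the reactant as drawn. C5 is double-bonded to N2, which carries the plus charge, and N8, joined to N2, carries the minus charge. Formaldehyde brings C3 and O6, double-bonded to each other. O6 ends up on C5 and C3 ends up on N8, so C5, N2, N8, C3 and O6 close a new ring.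

The two reactions differ in the group on C5 and in nothing else. C5 is an atom that gains a bond, so the change stands directly on a reacting atom. In the aryl group the fluorine sits on the ring carbon opposite the link to C5.

That leaves three questions. Does the barrier move, and which way? What happens at C5-O6, the bond at the changed atom? And does N8-C3, a bond that does not involve C5, feel the change at all?

A word on the energies before any number: here the level is ωB97M-V/def2-TZVP//B3LYP-D3(BJ)/def2-SVP in the gas phase, energies are told in electronic energy and a barrier is measured from the separated molecules, save where something else is named. On the barrier itself, from the methyl member to the 4-fluorophenyl member the barrier in electronic energy above the separated molecules at ωB97M-V/def2-TZVP//B3LYP-D3(BJ)/def2-SVP in the gas phase goes up by 1.8 kcal/mol, from 1.9 kcal/mol to 3.7 kcal/mol. For comparison, the barrier in electronic energy above the separated molecules at B3LYP-D3(BJ)/def2-SVP in the gas phase for the 4-fluorophenyl member, 3.7 kcal/mol, is higher than that for the methyl member, 0.6 kcal/mol.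

Now the two transition states, one bond at a time. To follow how far each bond has come, note that by bond order is meant the Wiberg bond order in the IAO basis, at B3LYP-D3(BJ)/def2-SVP.

Begin with the bond at the changed atom, C5-O6. How long is that contact in each member? C5-O6 at the transition state of the 4-fluorophenyl member, 2.07 Å, is longer than that bond at the transition state of the methyl member, 2.03 Å. And how far has it come? The share of its change in bond order that C5-O6 has made at the transition state of the methyl member, 32%, and that at the transition state of the 4-fluorophenyl member, 31%, are about the same.

Turn then to the other new bond, the one joining N8 to the formaldehyde carbon. N8-C3 at the transition state of the methyl member, 1.89 Å, is longer than that bond at the transition state of the 4-fluorophenyl member, 1.82 Å. Its progress comes next: the share of its change in bond order that N8-C3 has made at the transition state of the methyl member, 49%, is smaller than that at the transition state of the 4-fluorophenyl member, 56%.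

Now place each saddle point on its path. The transition state is central in both members.

Then comes the end of the step, the product of each member. The reaction energy in electronic energy between the separate, relaxed molecules of the two sides at ωB97M-V/def2-TZVP//B3LYP-D3(BJ)/def2-SVP in the gas phase for the 4-fluorophenyl member, -29.1 kcal/mol, is higher than that for the methyl member, -30.9 kcal/mol.

And the distances at the transition state: do they go along with the barrier here?

In this pair the lower barrier in electronic energy above the separated molecules at ωB97M-V/def2-TZVP//B3LYP-D3(BJ)/def2-SVP in the gas phase goes with the longer N8-C3 distance at the transition state.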